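What do the structures themselves show? Here is the step as drawn: `Fc1ccc(/[CH:1]=[CH:5]/[CH2:9][O:7][C:4](C(F)(F)F)=[NH:6])cc1>>Fc1ccc([C@@H:1]([NH:6][C:4](C(F)(F)F)=[O:7])[CH:5]=[CH2:9])cc1`. C1 carries the para-fluorophenyl ring and is double-bonded to C5. C5 is joined to the methylene carbon C9, which holds O7. O7 is bonded to C4, which bears the trifluoromethyl group and a double bond to N6.

Which bonds must change between the two sides? N6-C1 forms and O7-C9 breaks. C4-O7 rises to a double bond and C9-C5 rises to a double bond. N6-C4 drops to a single bond and C5-C1 drops to a single bond. As drawn, from left to right, this step is a [3,3]-sigmatropic rearrangement of an allylic imidate to an amide (the Overman type). At the transition state the reacting atoms form a ring of six atoms, in a chair.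

What barrier should the structures alone suggest? The forecaster reasoned that the trifluoromethyl group should weaken N6 as a nucleophile and should also loosen the O7-C9 bond, and it judged the net effect on the barrier to be small. It expected the fluorophenyl ring to stabilise positive charge building up at C1, which should lower the barrier against an unsubstituted allyl case. The forecaster assumed a barrier typical of a concerted chair path for an aryl-bearing allylic imidate.

What of the overall energy? The forecaster argued that trading a carbon-nitrogen double bond and a carbon-oxygen single bond for a carbon-oxygen double bond and a carbon-nitrogen single bond should release energy, and it expected the amide to gain stabilisation. It expected the lost conjugation between alkene and aryl ring to trim that gain.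

All of that is still reasoning. A number needs a stated convention first. Energies are given in electronic energy at ωB97M-V/def2-TZVP//B3LYP-D3(BJ)/def2-SVP in the gas phase, unless something else is named, and a barrier is counted from the reactant at its lowest located minimum.

How high, then, is the saddle point? The calculation finds a barrier of 35.5 kcal/mol in electronic energy above the reactant at its lowest located minimum at ωB97M-V/def2-TZVP//B3LYP-D3(BJ)/def2-SVP in the gas phase. The blind forecast of 25.0 kcal/mol for the barrier in electronic energy above the reactant at its lowest located minimum at ωB97M-V/def2-TZVP//B3LYP-D3(BJ)/def2-SVP in the gas phase lies 10.5 kcal/mol under the calculated value.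

And how far apart are the two ends of the step? The step comes out at a reaction energy of -14.2 kcal/mol in electronic energy between the separate, relaxed molecules of the two sides at ωB97M-V/def2-TZVP//B3LYP-D3(BJ)/def2-SVP in the gas phase. As for that overall figure, the blind forecast of -15.0 kcal/mol for the reaction energy in electronic energy between the separate, relaxed molecules of the two sides at ωB97M-V/def2-TZVP//B3LYP-D3(BJ)/def2-SVP in the gas phase lies 0.8 kcal/mol under the calculated value and counts as a hit.

Is the barrier tied to one method? The test is to keep the geometries and vary the method alone. With the saddle point and the minima on both sides kept as optimised at B3LYP-D3(BJ)/def2-SVP, the barrier in electronic energy above the reactant at its lowest located minimum in the gas phase comes to 30.7 kcal/mol at B3LYP-D3(BJ)/def2-SVP, 33.0 kcal/mol at B3LYP/6-31G(d), 38.5 kcal/mol at M06-2X/def2-TZVP, 35.5 kcal/mol at PBE0-D3(BJ)/def2-SVP and 35.5 kcal/mol at ωB97M-V/def2-TZVP.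

Each of these has to be read against the geometry's own level, one at a time. In electronic energy in the gas phase, the change from B3LYP-D3(BJ)/def2-SVP to B3LYP/6-31G(d)//B3LYP-D3(BJ)/def2-SVP raises the barrier, counted from the reactant at its lowest located minimum, by 2.3 kcal/mol. Against the same reference, in electronic energy in the gas phase, the change from B3LYP-D3(BJ)/def2-SVP to M06-2X/def2-TZVP//B3LYP-D3(BJ)/def2-SVP raises the barrier, counted from the reactant at its lowest located minimum, by 7.9 kcal/mol. Likewise, in electronic energy in the gas phase, the change from B3LYP-D3(BJ)/def2-SVP to PBE0-D3(BJ)/def2-SVP//B3LYP-D3(BJ)/def2-SVP raises the barrier, counted from the reactant at its lowest located minimum, by 4.8 kcal/mol.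

The last thing to ask is what a surrounding medium does to the count, and the calculation tries two solvents with two continuum models each. Going from the gas phase to a conductor-like polarizable continuum model of toluene at B3LYP-D3(BJ)/def2-SVP, in electronic energy, lowers the barrier, counted from the reactant at its lowest located minimum, by 1.8 kcal/mol. With the other model of that solvent, going from the gas phase to the SMD (solvation model based on density) continuum model of toluene at B3LYP-D3(BJ)/def2-SVP, in electronic energy, lowers the barrier, counted from the reactant at its lowest located minimum, by 1.4 kcal/mol. In the other solvent, going from the gas phase to a conductor-like polarizable continuum model of acetonitrile at B3LYP-D3(BJ)/def2-SVP, in electronic energy, lowers the barrier, counted from the reactant at its lowest located minimum, by 3.3 kcal/mol. Finally, with the other model there, going from the gas phase to the SMD (solvation model based on density) continuum model of acetonitrile at B3LYP-D3(BJ)/def2-SVP, in electronic energy, lowers the barrier, counted from the reactant at its lowest located minimum, by 3.1 kcal/mol.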